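Which bonds have to be made and broken in `N[C:4]1([OH:1])N[CH:5]1O.C[CH:2]=[CH2:9]>>C[CH:2]([CH3:9])[CH:5](O)N[C:4](N)=[O:1]`? C9-H1 and C5-C2 form, while O1-H1 and C5-C4 break.

What do these atoms carry in the structures as drawn? In the first reactant, C4, C5 and the ring nitrogen make a three-membered ring. C4 carries an amino group and a hydroxyl group, whose oxygen is O1 and whose hydrogen is H1. C5 carries a second hydroxyl group. The partner is an alkene with a methyl group on C2 and a methylene end at C9.

What becomes of the remaining bonds? C4-O1 rises to a double bond, and C2-C9 drops to a single bond. H1 leaves O1 for C9, and C5 leaves C4 for C2, all in the same step. The ring nitrogen stays bonded to both C4 and C5, now in an open chain.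

Where does the saddle point of this step come from? It was optimised at B3LYP-D3(BJ)/def2-SVP in the gas phase, as were the minima on both sides. At the saddle point the reacting atoms form a ring of six atoms: H1, O1, C4, C5, C2 and C9. The levels M06-2X/def2-TZVP and ωB97M-V/def2-TZVP are single points on those geometries.

For the energies of this step, energies are given in electronic energy at B3LYP-D3(BJ)/def2-SVP in the gas phase, unless something else is named, and a barrier is counted from the separated molecules.

What does going to M06-2X/def2-TZVP do to the barrier, and what does going to ωB97M-V/def2-TZVP do? Taking the two in that order, in electronic energy in the gas phase, the change from B3LYP-D3(BJ)/def2-SVP to M06-2X/def2-TZVP//B3LYP-D3(BJ)/def2-SVP raises the barrier, counted from the separated molecules, by 11.0 kcal/mol. For the second of them, in electronic energy in the gas phase, the change from B3LYP-D3(BJ)/def2-SVP to ωB97M-V/def2-TZVP//B3LYP-D3(BJ)/def2-SVP raises the barrier, counted from the separated molecules, by 11.0 kcal/mol.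

How high, then, is the barrier itself at each level? Keeping the structures of the saddle point and of the minima on both sides as B3LYP-D3(BJ)/def2-SVP gave them, the barrier in electronic energy above the separated molecules in the gas phase is 29.6 kcal/mol at B3LYP-D3(BJ)/def2-SVP, 40.6 kcal/mol at M06-2X/def2-TZVP and 40.5 kcal/mol at ωB97M-V/def2-TZVP.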